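`[N-:6]=[N+:8]=[O:3].CCOC(=O)[C:1]1=[CH:4]CCCC1`

Let us start with what stands on the board. C1 is a ring carbon of a six-membered carbocycle, and it carries the ester group, an ethyl ester. Its double-bond partner C4 is in the same ring and carries one hydrogen. The other molecule is a chain of three atoms: N6 at one end with a formal negative charge, N8 in the centre with a formal positive charge, and O3 at the other end. The step as drawn is `[N-:6]=[N+:8]=[O:3].CCOC(=O)[C:1]1=[CH:4]CCCC1>>CCOC(=O)[C@:1]12CCCC[C@H:4]1[O:3][N:8]=[N:6]2`.

As drawn, from left to right, this step is a 1,3-dipolar cycloaddition of nitrous oxide to an alkene.

Reading the two sides against each other, O3-C4 forms and N6-C1 forms, so two new bonds join the molecules. C4-C1 drops to a single bond, and O3-N8 drops to a single bond. The ester group stays on C1, and the hydrogen stays on C4.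

The saddle point and the minima on both sides are optimised at B3LYP-D3(BJ)/def2-SVP, and every other level here is a single point on those geometries. At the saddle point the reacting atoms form a ring of five atoms, and the shape is s-cis: the oxygen of the non-reacting carbonyl group on C1 lies on the same side of its bond to C1 as the double bond C4-C1.

Now the open questions. How high is the barrier at each level? What is the reaction energy at each? And how far does each barrier stand from the one at the geometry's own level?

What follows is electronic energy at B3LYP-D3(BJ)/def2-SVP in the gas phase, with each barrier counted from the separated molecules, wherever nothing else is named. We begin at home, where the calculation gives a 24.9 kcal/mol barrier at B3LYP-D3(BJ)/def2-SVP in the gas phase, in electronic energy, above the separated molecules. For the step as a whole we write down a -2.5 kcal/mol reaction energy at B3LYP-D3(BJ)/def2-SVP in the gas phase, in electronic energy, between the separate, relaxed molecules of the two sides.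

Two of the other levels share the basis set of the optimisation, so we take those next, and the level with another basis set comes at the end.

Let us write PBE0-D3(BJ)/def2-SVP on the board. The step carries a 25.3 kcal/mol barrier at PBE0-D3(BJ)/def2-SVP//B3LYP-D3(BJ)/def2-SVP in the gas phase, in electronic energy, above the separated molecules, and beside it stands a -7.0 kcal/mol reaction energy at PBE0-D3(BJ)/def2-SVP//B3LYP-D3(BJ)/def2-SVP in the gas phase, in electronic energy, between the separate, relaxed molecules of the two sides. In electronic energy in the gas phase, the change from B3LYP-D3(BJ)/def2-SVP to PBE0-D3(BJ)/def2-SVP//B3LYP-D3(BJ)/def2-SVP moves the barrier, counted from the separated molecules, by 0.4 kcal/mol: the two values count as about the same.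

Next we turn to ωB97X-D/def2-SVP. Here the step carries a 29.3 kcal/mol barrier at ωB97X-D/def2-SVP//B3LYP-D3(BJ)/def2-SVP in the gas phase, in electronic energy, above the separated molecules, and beside it stands a -6.9 kcal/mol reaction energy at ωB97X-D/def2-SVP//B3LYP-D3(BJ)/def2-SVP in the gas phase, in electronic energy, between the separate, relaxed molecules of the two sides. In electronic energy in the gas phase, the change from B3LYP-D3(BJ)/def2-SVP to ωB97X-D/def2-SVP//B3LYP-D3(BJ)/def2-SVP raises the barrier, counted from the separated molecules, by 4.4 kcal/mol.

That leaves M06-2X/6-311+G(d,p). On this line of the board we write a 29.0 kcal/mol barrier at M06-2X/6-311+G(d,p)//B3LYP-D3(BJ)/def2-SVP in the gas phase, in electronic energy, above the separated molecules, and beside it a -9.0 kcal/mol reaction energy at M06-2X/6-311+G(d,p)//B3LYP-D3(BJ)/def2-SVP in the gas phase, in electronic energy, between the separate, relaxed molecules of the two sides. In electronic energy in the gas phase, the change from B3LYP-D3(BJ)/def2-SVP to M06-2X/6-311+G(d,p)//B3LYP-D3(BJ)/def2-SVP raises the barrier, counted from the separated molecules, by 4.1 kcal/mol.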